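`CC[C:6]#[N+:7][CH2-:1].COc1ccc([C:9]#[CH:8])cc1`

Two bonds have to be made in this step, C6-C9 and C1-C8. The drawing marks no bond that breaks. Check that for yourself against the reaction as drawn: `CC[C:6]#[N+:7][CH2-:1].COc1ccc([C:9]#[CH:8])cc1>>CC[C:6]1=[N:7][CH2:1][CH:8]=[C:9]1c1ccc(OC)cc1`. As drawn, from left to right, this step is a 1,3-dipolar cycloaddition of a nitrile ylide to an alkyne.

Now read the left-hand side with me, atom by atom. In the nitrile ylide, C1 is a methylene end with a formal negative charge, and it is bonded to N7, which carries a formal positive charge. N7 is joined to C6 by a triple bond, and C6 bears the ethyl group. In the alkyne, C8 is the terminal carbon, the one with the hydrogen on it, and C9 is the carbon that bears the methoxyphenyl ring.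

Now the right-hand side. C1 is bonded to C8, and C6 to C9, and you can trace a closed loop through C6, N7, C1, C8 and C9. The product holds a five-membered ring with one nitrogen in it. You also see that C9-C8 and C6-N7 are each drawn as a triple bond on the left and as a double bond on the right. The ethyl group stays on C6, and the methoxyphenyl ring stays on C9, right next to it.

Two things need fixing before we follow the path. The level is B3LYP-D3(BJ)/def2-SVP in the gas phase, the energies are given in electronic energy and a barrier is counted from the complex of the two partners, unless something else is named. By bond order is meant the Wiberg bond order in the IAO basis, by charge the IAO charge.

The path runs in one stage. Put your finger on C6 and C9, and on C1 and C8: the point at 3% of the stretch of the path in which the bonds change has an electronic energy at B3LYP-D3(BJ)/def2-SVP in the gas phase of 9.1 kcal/mol above the complex of the two partners, with 2.69 Å for C6-C9 (bond order 0.05), 2.85 Å for C1-C8 (0.07).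

Where does the transition state lie? The transition state comes at 28% of the stretch of the path in which the bonds change. How far have the two forming bonds come there? Early or late is judged here by the bond orders: on average the two forming bonds have come 18% of their way at the transition state (early under 40%, late over 60%), which makes it early; the place on the way, in per cent of the stretch, is a second measure. How high is the climb to it? You are looking at a barrier of 12.1 kcal/mol at B3LYP-D3(BJ)/def2-SVP in the gas phase, in electronic energy, above the complex of the two partners. Right beside it stands a barrier of 13.4 kcal/mol at ωB97M-V/def2-TZVP//B3LYP-D3(BJ)/def2-SVP in the gas phase, in electronic energy, above the complex of the two partners.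

Keep your eye on the same four atoms, C1, C8, C6 and C9, and move on along the stretch: the point at 52% of the stretch of the path in which the bonds change has an electronic energy at B3LYP-D3(BJ)/def2-SVP in the gas phase of 1.2 kcal/mol above the complex of the two partners, with 2.22 Å for C6-C9 (bond order 0.46), 2.13 Å for C1-C8 (0.59). The path goes on beyond the point at 52% of that stretch: the energy there is still 86.0 kcal/mol above the minimum at the product end of the path. For the step as drawn, the calculation gives a -84.8 kcal/mol reaction energy at B3LYP-D3(BJ)/def2-SVP in the gas phase, in electronic energy, between the minima at the two ends of the path.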